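`Brc1ccc([C:7]#[CH:8])cc1.C1CO[BH:4]O1`

Bonds to make: C7-B4 and C8-H4. Bond to break: B4-H4. The whole change as drawn: `Brc1ccc([C:7]#[CH:8])cc1.C1CO[BH:4]O1>>Brc1ccc([C:7](=[CH2:8])[B:4]2OCCO2)cc1`.

As drawn, from left to right, this step is a hydroboration of an alkyne by a free monomeric borane, boron and hydrogen adding to one side over four centres.

Reading the left side of the drawing: C7 and C8 are the two alkyne carbons. C7 is bonded to the benzene ring, and the bromine stands on the ring carbon opposite that link. C8 is the terminal carbon and carries its own hydrogen. B4 carries H4 and two ring oxygens. The ring of the borane has five members.

Reading the right side: B4 is now bonded to C7, so C7 holds both the benzene ring and the boron. The former H4 is now bonded to C8, which makes C8 a methylene end with two hydrogens. C7-C8 drops to a double bond. So boron and hydrogen end up on neighbouring carbons, and H4 has moved from B4 to C8 in the same step. B4 keeps both its oxygens, and the drawing leaves the benzene ring and the bromine alone.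

What the drawing leaves open is how high the path climbs and where along it the top lies. For the numbers, what follows is electronic energy at B3LYP-D3(BJ)/def2-SVP in the gas phase, with each barrier counted from the complex of the two partners, wherever nothing else is named. For the bonds, by bond order is meant the Wiberg bond order in the IAO basis. The path runs in one stage.

The distances to watch are C7-B4, C8-H4 and B4-H4. 2% into the stretch of the path in which the bonds change, the electronic energy at B3LYP-D3(BJ)/def2-SVP in the gas phase stands at 21.0 kcal/mol above the complex of the two partners; C7-B4 is 2.41 Å long (bond order 0.12), C8-H4 is 2.29 Å long (0.00), B4-H4 is 1.20 Å long (0.92).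

Where along that stretch does the transition state lie? The transition state lies at 52% of the stretch of the path in which the bonds change.

And what do C7-B4, C8-H4 and B4-H4 look like at that saddle point? 52% into the stretch of the path in which the bonds change, the electronic energy at B3LYP-D3(BJ)/def2-SVP in the gas phase stands at 38.4 kcal/mol above the complex of the two partners; C7-B4 is 1.77 Å long (bond order 0.50), C8-H4 is 1.64 Å long (0.20), B4-H4 is 1.28 Å long (0.62).

How high is the saddle point, then? In the calculation the climb comes out as a 38.4 kcal/mol barrier at B3LYP-D3(BJ)/def2-SVP in the gas phase, in electronic energy, above the complex of the two partners. Beside it stands a 39.9 kcal/mol barrier at ωB97M-V/def2-TZVP//B3LYP-D3(BJ)/def2-SVP in the gas phase, in electronic energy, above the complex of the two partners.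

Of the two new bonds, C7-B4 and C8-H4, which has come further at the saddle point? At the transition state, C8-H4 is less advanced than C7-B4.

And is this transition state early or late, going by all the bonds that form and break? At the transition state the three forming and breaking bonds stand, on average, at 36% of their change in bond order; under 40% counts as early and over 60% as late, so it is early; the per cent of the stretch measures something else, the place on the way.

Now the stretch beyond the saddle point, again with C7-B4, C8-H4 and B4-H4 in view. 99% into the stretch of the path in which the bonds change, the electronic energy at B3LYP-D3(BJ)/def2-SVP in the gas phase stands at 4.8 kcal/mol below the complex of the two partners; C7-B4 is 1.51 Å long (bond order 0.90), C8-H4 is 1.11 Å long (0.91), B4-H4 is 2.04 Å long (0.03).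

Mind you, the point at 99% of that stretch is not the path's end: its energy stands 38.6 kcal/mol above the minimum at the product end of the path. The calculation gives a reaction energy of -43.4 kcal/mol at B3LYP-D3(BJ)/def2-SVP in the gas phase, in electronic energy, between the minima at the two ends of the path.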